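The bonds to be made and broken are read from `C/[C:8](=[CH:4]/[CH:3]=[N:7]/C1CC1)[O:9][SiH:6](C)C>>C[C:8](/[CH:4]=[CH:3]\[N:7](C1CC1)[SiH:6](C)C)=[O:9]`: N7-Si6 forms and O9-Si6 breaks. Silicon leaves O9 and arrives at N7, and the atoms between them rearrange their bonds. C3-C4 rises to a double bond, and C8-O9 rises to a double bond. N7-C3 drops to a single bond, and C4-C8 drops to a single bond. The chain O9, C8, C4, C3, N7 joins the two ends. Si6 carries one hydrogen and two methyl groups, N7 carries a cyclopropyl ring and C8 carries a methyl group. The step drawn here, read from left to right, is a 1,5-shift of a silyl group from oxygen to nitrogen. The saddle point and the minima on both sides were optimised at B3LYP-D3(BJ)/def2-SVP, and every other level named below is a single point on those geometries. How high is the barrier of this step, and how far does that number differ from level to level? What reaction energy belongs to the step at each level?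

Barriers are counted from the reactant at its lowest located minimum; unless something else is named they are given in electronic energy, in the gas phase, at B3LYP-D3(BJ)/def2-SVP. Take the basis set of the geometry's own level and exchange it alone: in electronic energy in the gas phase, the change from B3LYP-D3(BJ)/def2-SVP to B3LYP-D3(BJ)/def2-TZVP//B3LYP-D3(BJ)/def2-SVP moves the barrier, counted from the reactant at its lowest located minimum, by 0.9 kcal/mol, which counts as about the same. Another level differs from the geometry's own in both functional and basis set: in electronic energy in the gas phase, the change from B3LYP-D3(BJ)/def2-SVP to M06-2X/def2-TZVP//B3LYP-D3(BJ)/def2-SVP moves the barrier, counted from the reactant at its lowest located minimum, by 1.0 kcal/mol, which counts as about the same. A third level also differs in both: in electronic energy in the gas phase, the change from B3LYP-D3(BJ)/def2-SVP to ωB97X-D/6-311+G(d,p)//B3LYP-D3(BJ)/def2-SVP moves the barrier, counted from the reactant at its lowest located minimum, by 0.1 kcal/mol, which counts as about the same.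

Now the barriers themselves. The step starts from a barrier in electronic energy above the reactant at its lowest located minimum at B3LYP-D3(BJ)/def2-SVP in the gas phase that comes to 5.7 kcal/mol. With the basis set exchanged, the calculation gives a barrier in electronic energy above the reactant at its lowest located minimum at B3LYP-D3(BJ)/def2-TZVP//B3LYP-D3(BJ)/def2-SVP in the gas phase that comes to 6.7 kcal/mol. Next in line stands a barrier in electronic energy above the reactant at its lowest located minimum at M06-2X/def2-TZVP//B3LYP-D3(BJ)/def2-SVP in the gas phase that comes to 6.7 kcal/mol. Then comes a barrier in electronic energy above the reactant at its lowest located minimum at ωB97X-D/6-311+G(d,p)//B3LYP-D3(BJ)/def2-SVP in the gas phase that comes to 5.8 kcal/mol. The remaining level has a barrier in electronic energy above the reactant at its lowest located minimum at B3LYP/6-31G(d)//B3LYP-D3(BJ)/def2-SVP in the gas phase that comes to 6.8 kcal/mol.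

Now the two sides of the step, `C/C(=C/C=N/C1CC1)O[SiH](C)C` and `CC(=O)/C=C\N(C1CC1)[SiH](C)C`. They are separated by a reaction energy in electronic energy between the separate, relaxed molecules of the two sides at B3LYP-D3(BJ)/def2-SVP in the gas phase that comes to 0.0 kcal/mol. With the basis set exchanged, the step has a reaction energy in electronic energy between the separate, relaxed molecules of the two sides at B3LYP-D3(BJ)/def2-TZVP//B3LYP-D3(BJ)/def2-SVP in the gas phase that comes to 1.3 kcal/mol. The next entry is a reaction energy in electronic energy between the separate, relaxed molecules of the two sides at M06-2X/def2-TZVP//B3LYP-D3(BJ)/def2-SVP in the gas phase that comes to 2.5 kcal/mol. Then comes a reaction energy in electronic energy between the separate, relaxed molecules of the two sides at ωB97X-D/6-311+G(d,p)//B3LYP-D3(BJ)/def2-SVP in the gas phase that comes to -1.5 kcal/mol. The remaining level has a reaction energy in electronic energy between the separate, relaxed molecules of the two sides at B3LYP/6-31G(d)//B3LYP-D3(BJ)/def2-SVP in the gas phase that comes to 2.2 kcal/mol.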